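`CC(C)(C)[N+:4](=[CH2:7])[O-:1].CO[C:3]#[C:9]C>>CO[C:3]1=[C:9](C)[O:1][N:4](C(C)(C)C)[CH2:7]1`

`CC(C)(C)[N+:4](=[CH2:7])[O-:1].CS[C:3]#[C:9]C>>CS[C:3]1=[C:9](C)[O:1][N:4](C(C)(C)C)[CH2:7]1`

Taken from left to right as drawn, each of the two reactions is a 1,3-dipolar cycloaddition of a nitrone to an alkyne.

The methoxy member and the methylthio member start from the same nitrone: C7 is a methylene carbon double-bonded to N4, N4 carries the tert-butyl group and a positive formal charge, and O1, bonded to N4, carries a negative formal charge. The second molecule on each left-hand side is an alkyne, with C3 triple-bonded to C9 and a methyl group on C9. On each right-hand side stands one molecule, a five-membered ring of O1, N4, C7, C3 and C9, and the formal charges are gone. The right-hand side has two bonds that the left-hand side lacks: C7-C3 and O1-C9 are new bonds. The double bond C7-N4 drops to a single bond, and the triple bond C3-C9 drops to a double bond within the ring. The one group changed is the substituent on C3: the methoxy member has a methoxy group there, the methylthio member a methylthio group. This group sits on an atom whose bonds change: on the left-hand side on the alkyne carbon C3, on the right-hand side on the ring carbon C3, bonded to C7 and C9.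

Reaction energies are ranked with their signs, the more negative being the lower, and not ranked at 1.0 kcal/mol or less apart; a reaction energy is, for both members, the difference between the separate, relaxed molecules of the two sides, left-hand side subtracted from right-hand side; structures are not part of the comparison: reactants and products are those optimised at B3LYP-D3(BJ)/def2-SVP for both levels; neither the kind of energy nor the medium changes: each number is an electronic reaction energy in the gas phase. The methoxy member's reaction energy at B3LYP-D3(BJ)/def2-SVP amounts to -52.4 kcal/mol, the methylthio member's to -50.7 kcal/mol; the two differ by 1.7 kcal/mol, with the methoxy member the lower. At ωB97M-V/def2-TZVP the methoxy member shows a reaction energy of -54.2 kcal/mol, the methylthio member one of -51.7 kcal/mol; the difference comes to 2.5 kcal/mol, and the lower value belongs to the methoxy member. The methylthio member's reaction energy less the methoxy member's equals the energy of an exchange on paper, in which the methylthio member's reaction runs forwards and the methoxy member's backwards. The methoxy member's reaction energy shifts by -1.8 kcal/mol between B3LYP-D3(BJ)/def2-SVP and ωB97M-V/def2-TZVP; the methylthio member's shifts by -1.0 kcal/mol; the difference between the two changes by 0.8 kcal/mol, from +1.7 kcal/mol to +2.5 kcal/mol. In this class, where 474 pairs of 451 reactions are counted, this change of level shifts a reaction energy by 1.0 kcal/mol and the difference within a pair by 0.7 kcal/mol, median sizes; in eight pairs out of ten the difference changes by at most 1.9 kcal/mol; of 310 pairs with a lower member at B3LYP-D3(BJ)/def2-SVP, that member is still the lower at ωB97M-V/def2-TZVP in 280, the other one in 1, and the call is too close in 29; the pairs counted for the class include this pair. For one more pair from the class, the difference at ωB97M-V/def2-TZVP can be put equal to the one at B3LYP-D3(BJ)/def2-SVP, a rule that is off by 1.9 kcal/mol or less eight times out of ten; the lower member stays the lower in 280 of 310 pairs that can be ranked; single reaction energies are shifted more, but less than twice as much: 1.0 kcal/mol against 0.7 kcal/mol in the median; the accuracy of either level is not what these counts test. In this pair the difference changes by 0.8 kcal/mol, within the rule's 1.9 kcal/mol; the ranking is the same both times: the methoxy member lies lower at B3LYP-D3(BJ)/def2-SVP and at ωB97M-V/def2-TZVP.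

How often such an estimate holds was counted on some computed cases of the class; for further cases it may hold less often.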